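A: Every bond survives the step, and start and end share one drawing.

B: Each shows a rotation about the carbon-nitrogen bond in an N-aryl amide.

A: Where do the numbers come from?

B: OrbMol v2 (a neural network potential) supplied both geometries and energies.

A: Begin with `[c:2]1([N:1]([C:3](COc2onc(C(F)(F)F)c2C)=[O:4])[CH3:5])c(c(C)ccc1)C`, compound P. N1 carries the methyl carbon C5 and C2 of a dimethylphenyl ring. C3 bears O4 and a chain that runs through an ether oxygen to an isoxazole ring, which carries a methyl group and a trifluoromethyl group.

B: The side of O4 of compound P is held by C5 in the first minimum and by C2 in the second minimum. C3-N1 of compound P moves from 1.36 Å through 1.43 Å at the saddle point to 1.36 Å.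

A: Next comes `c12CN(CCc1cccc2)c1nc[c:10]([C:9]([N:6]([c:11]2nccc(C)c2)[CH3:7])=[O:8])cc1`, compound Q. N6 carries the methyl carbon C7 and C11 of a methylpyridine ring, and C11 sits beside the ring nitrogen. C9 bears O8 and C10 of another pyridine ring, which holds a tetrahydroisoquinoline through its nitrogen.

B: The side of O8 of compound Q is held by C7 in the first minimum and by C11 in the second minimum. C9-N6 of compound Q is 1.39 Å in the first minimum, 1.45 Å at the saddle point and 1.41 Å in the second minimum. The group joined through C11-N6 of compound Q turns as well. The group joined through C9-C10 of compound Q turns as well.

A: Last is `[C@@H](N1[C@@H](C)CN([C@@H](C1)C)CC=C)(c1c[c:15](ccc1)[C:12]([N:17]([c:14]1ccccc1F)[CH3:13])=[O:16])c1cccc(c1)O`, compound R. N17 carries the methyl carbon C13 and C14 of a fluorophenyl ring, with the fluorine on the ring carbon beside C14. C12 bears O16 and C15 of a benzene ring, and that ring also holds a carbon linking a hydroxyphenyl ring to a piperazine with an allyl group.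

B: C13 and C14 of compound R trade places: C13 is on the side of O16 in the first minimum, C14 in the second minimum. C12-N17 of compound R reads 1.45 Å at the saddle point, against 1.38 Å in the first minimum and 1.38 Å in the second minimum. A turn about C15-C12 of compound R comes with the motion. A turn about N17-C14 of compound R comes with the motion. OrbMol v2 imitates ωB97M-V with def2-TZVPD.

A: How do the barriers rank?

B: Barriers start from the starting form, in gas-phase electronic energy. We find an 18.7 kcal/mol barrier for compound P and a saddle point 7.4 kcal/mol above the start for compound Q. The last path gives a climb of 13.0 kcal/mol to the saddle point for compound R. A single starting conformer stands behind each barrier.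

A: Where do the steps end?

B: The end of compound P lies 5.3 kcal/mol above the start. The end of compound Q lies 5.5 kcal/mol above the start. The step of compound R ends 4.9 kcal/mol above its start.

A: Now the order.

B: Ranked by rising barrier: compound Q, compound R, compound P.

A: And the search itself?

B: A single way over the top was located in each molecule, and others may exist.

A: Compare the acyl sides: compound P has an ether chain on C3, compound Q has a pyridine ring on C9, and compound R has a benzene ring on C12.

B: The molecules differ in more than the groups beside the axis.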